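Pair for later, the 4-pyridyl member `C[N+:2](=[CH2:10])[C-:3](c1ccncc1)[CH:8]=[C:1](C)[CH3:7]>>C[N:2]([CH3:10])/[C:3](c1ccncc1)=[CH:8]\[C:1](C)=[CH2:7]` and the ethyl member `CC[C-:3]([N+:2](C)=[CH2:10])[CH:8]=[C:1](C)[CH3:7]>>CC/[C:3]([N:2](C)[CH3:10])=[CH:8]/[C:1](C)=[CH2:7]`.

One class holds both reactions shown: taken from left to right as drawn, either one is a [1,6] shift of hydrogen from a methyl group, cis to the dipole on the far carbon of the vinyl group, to the methylene end of a vinyl azomethine ylide, giving an N-methyl-1-aminodiene.

Both reactions have one labelled chain in common: C10, N2, C3, C8, C1, C7, with H7 on C7. On the left-hand side of each stands the ylide: N2 carries the formal plus charge and a double bond to the methylene carbon C10, C3 carries the formal minus charge, C8 is double-bonded to C1, and C1 holds C7, a methyl carbon, beside a second methyl group. On the right-hand side stands a neutral aminodiene. The right-hand side has the new H7-C10 bond; the H7-C7 bond is gone. C7-C1 rises to a double bond and C8-C3 rises to a double bond, while C1-C8 drops to a single bond and N2-C10 drops to a single bond. On the right-hand side C10 is a methyl carbon and C7 a methylene end. The one group changed is the substituent on C3: a pyridine ring in the 4-pyridyl member, joined through the carbon opposite its ring nitrogen, and an ethyl group in the ethyl member, joined through its methylene carbon. On both sides that group sits on C3, an atom of C8-C3, next to N2 and C8. C3 stands two bonds from C10 and three from C7.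

Reactants and products keep the structures optimised at B3LYP-D3(BJ)/def2-SVP, where their harmonic frequencies are computed as well; both reaction energies are defined alike: the difference between the reactant and the product, each at its lowest located minimum, with the left-hand side subtracted; what is compared throughout is the reaction energy at B3LYP-D3(BJ)/def2-SVP in the gas phase; which member has the lower, that is the more negative, reaction energy is said only for differences above 1.0 kcal/mol; free energy is meant at 298.15 K, with each molecule as an ideal gas at 1 atm.

For the reaction energy in electronic energy the calculation returns -17.3 kcal/mol for the 4-pyridyl member and -20.5 kcal/mol for the ethyl member; the two differ by 3.2 kcal/mol, with the ethyl member the lower.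

The 4-pyridyl member has a reaction energy of -17.1 kcal/mol in free energy, the ethyl member one of -20.4 kcal/mol, so that the ethyl member lies 3.3 kcal/mol lower.

The difference, the ethyl member's reaction energy less the 4-pyridyl member's, is itself a reaction energy: that of a formal exchange, the ethyl member's reaction run forwards and the 4-pyridyl member's run backwards.

The step from electronic energy to free energy changes the reaction energy of the 4-pyridyl member by +0.2 kcal/mol and that of the ethyl member by +0.1 kcal/mol: the difference goes from -3.2 kcal/mol to -3.3 kcal/mol, a change of 0.1 kcal/mol.

The count for this class covers 58 pairs built from 63 reactions: the median shift of a reaction energy is 1.4 kcal/mol in size, the median change of a difference 0.4 kcal/mol; eight in ten differences change by 1.4 kcal/mol or less; of 51 pairs with a lower member in electronic energy, that member is still the lower in free energy in 48, the other one in none, and the call is too close in 3; the pairs counted for the class include this pair.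

Given a further pair from this class, no correction is applied: the difference in electronic energy is taken over in free energy, and eight times out of ten that misses by 1.4 kcal/mol or less; in 48 of the 51 ranked pairs the lower member stays the same; single reaction energies are shifted at least twice as much, 1.4 kcal/mol against 0.4 kcal/mol in the median; what is measured is the change of the kind of energy, not the error of the harmonic treatment.

In this pair the difference changes by 0.1 kcal/mol, within the rule's 1.4 kcal/mol; the ranking is the same both times: the ethyl member lies lower in electronic energy and in free energy.

How often such an estimate holds was counted on some computed cases of the class; for further cases it may hold less often.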